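What does the reacting ring look like at the transition state of this step? Here is the step as we draw it on the board: `FC(F)(F)[c:1]1nc[cH:4][n:7][n:6]1.COC(=O)CC[C:8]#[CH:9]>>COC(=O)CC[c:8]1[c:1](C(F)(F)F)nc[cH:4][cH:9]1.[N:7]#[N:6]`. The step drawn here, read from left to right, is a Diels-Alder reaction of a triazine or pyridazine with an alkyne in which dinitrogen leaves in the same kinetic step. From the saddle point the path followed at this level leads down to the aromatic ring and dinitrogen and passes the bicyclic adduct's geometry without stopping at a minimum. To fix the names, partner A is `FC(F)(F)[c:1]1nc[cH:4][n:7][n:6]1`, which bears C1, C4, N6 and N7, and partner B is `[CH:9]#[C:8]CCC(=O)OC`, which bears C8 and C9.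

Let us read the structures. The ring of partner A holds three nitrogen atoms, and N6 and N7 are bonded to each other. C1 carries the trifluoromethyl group and is bonded to N6, while C4 carries a hydrogen and is bonded to N7. In partner B, C8 carries the chain that ends in the methyl ester and C9 carries a hydrogen. Two bonds have to form, C1-C8 and C4-C9, and two have to break, C1-N6 and N7-C4, which frees N6 and N7 as dinitrogen. C1-C8 joins two carbons that each carry a group, and C4-C9 joins two carbons that each carry a hydrogen. That gives us our questions. Do the two new bonds grow at one pace? Do the old ring bonds wait for the new ones? How much of all this has happened at the saddle point?

The saddle point shows lengths of 2.35 Å for C1-C8 and 2.10 Å for C4-C9 and 1.37 Å for C1-N6 and 1.38 Å for N7-C4 at the transition state. The two ring bonds start out with a C1-N6 distance of 1.33 Å at the reactant end of the path and an N7-C4 distance of 1.33 Å. From here on, by bond order is meant the Wiberg bond order in the IAO basis, by charge the IAO charge. Looking at the new bonds, C1-C8 stands at 20% of its change in bond order at the transition state, and C4-C9 stands at 26% of its change in bond order. Turning to the old ones, C1-N6 stands at 14% of its change in bond order, and N7-C4 stands at 16% of its change in bond order. On average the four forming and breaking bonds stand at 19% of their change in bond order, and this is an early transition state. As for the sequence, along the path C1-N6 lags behind C4-C9, and along the path N7-C4 lags behind C4-C9. Along the path C1-N6 and N7-C4 change together, and the path runs in two stages through a single transition state, with no minimum between them.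

How high is the climb to this point, and what does it cost to bend each partner into shape? Unless the sentence names something else, read every energy as electronic energy at B3LYP-D3(BJ)/def2-SVP in the gas phase and every barrier as measured from the separated molecules. In the calculation, the 20.5 kcal/mol of electronic energy to distort partner A, the 14.4 kcal/mol of electronic energy to distort partner B and the electronic interaction energy of -18.6 kcal/mol between them add up to the barrier of 16.3 kcal/mol in electronic energy above the separated molecules at B3LYP-D3(BJ)/def2-SVP in the gas phase. Which partner gives electrons on the way up? Partner B has given up 0.09 e of charge at the transition state, and partner A has taken up 0.09 e of charge at the transition state. Where does the step end? The calculation arrives at a reaction energy that comes to -104.6 kcal/mol in electronic energy between the separate, relaxed molecules of the two sides at B3LYP-D3(BJ)/def2-SVP in the gas phase.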